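As drawn, both reactants are pyrroles that carry a methyl group on the ring carbon next to nitrogen on the side remote from the reacting atoms. The hydrogen member is `Cc1c[cH:7][cH:5][nH]1`, the methyl member `Cc1c[cH:7][c:5](C)[nH]1`. In each, H7 leaves C7 and is taken up by the adjacent ring carbon C5, which is itself bonded to the ring nitrogen: C7-H7 breaks and C5-H7 forms, with the three reacting atoms making a ring of three at the transition state. The labelled reaction of the hydrogen member is `Cc1c[cH:7][cH:5][nH]1>>C[C+]1C=[C-:7][CH2:5]N1`, and the product is drawn with a formal negative charge on C7 and a formal positive charge on the methyl-bearing carbon across the ring. The one change between the two reactions is the group on C5, hydrogen or methyl. It therefore sits directly on an atom that receives a new bond, and next to the atom that gives one up.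

From the structures alone, the forecaster reasoned that a methyl group on the receiving carbon would leave less room around C5 as it becomes tetrahedral. The forecaster argued further that an electron-releasing methyl group next to C7 should be unfavourable where negative charge was expected to build up. Both effects were expected to act in one direction, and the shift onto the methyl-bearing carbon was expected to be the harder one.

The question of height needs a convention: unless something else is named, an energy here is an electronic energy at ωB97M-V/def2-TZVP on geometries from B3LYP-D3(BJ)/def2-SVP in the gas phase, and a barrier is counted from the minimum at the reactant end of the path. Between the two reactions, the calculation gives that the barrier in electronic energy above the minimum at the reactant end of the path at ωB97M-V/def2-TZVP//B3LYP-D3(BJ)/def2-SVP in the gas phase of the methyl member and that of the hydrogen member lie 0.7 kcal/mol apart, which counts as about the same. On the geometry's own footing, the calculation gives a 75.3 kcal/mol barrier in electronic energy above the minimum at the reactant end of the path at B3LYP-D3(BJ)/def2-SVP in the gas phase for the hydrogen member. Its counterpart is a 75.0 kcal/mol barrier in electronic energy above the minimum at the reactant end of the path at B3LYP-D3(BJ)/def2-SVP in the gas phase for the methyl member.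

The transition states can then be examined bond by bond, and here by bond order is meant the Wiberg bond order in the IAO basis, at B3LYP-D3(BJ)/def2-SVP. The substituent stands on C5, and C5-H7 is the natural bond to ask about, with C7-H7 beside it. According to the calculation, at the transition state of the hydrogen member, C7-H7 and C5-H7 are about equally far along. Likewise, at the transition state of the methyl member, C7-H7 and C5-H7 are about equally far along. Set side by side, the two members are about the same in the mean share of their change in bond order that the two forming and breaking bonds have made, the share of its change in bond order that C5-H7 has made, the share of its change in bond order that C7-H7 has made and the synchronicity, all at the transition state. As to position along the path, the transition state is late in both members. For the end point of the step, the calculation finds that the reaction energy in electronic energy between the minima at the two ends of the path at ωB97M-V/def2-TZVP//B3LYP-D3(BJ)/def2-SVP in the gas phase for the hydrogen member, 60.9 kcal/mol, and that for the methyl member, 61.7 kcal/mol, are about the same.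

On the ranking of the two barriers, the blind forecast that the hydrogen member would have the lower barrier does not hold: the barrier in electronic energy above the minimum at the reactant end of the path at ωB97M-V/def2-TZVP//B3LYP-D3(BJ)/def2-SVP in the gas phase for the hydrogen member, 71.7 kcal/mol, and that for the methyl member, 71.0 kcal/mol, are about the same.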